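The forecaster in this case had four things in hand: the two structures, the bonds that change, the level and the medium. What it lacked was every number of the calculation: energies, distances, charges.

The step as drawn is `[CH:8]#[N+:3][CH2-:4].CCOC(=O)C[C:7]#[CH:2]>>CCOC(=O)C[C:7]1=[CH:2][CH:8]=[N:3][CH2:4]1`. As drawn, from left to right, this step is a 1,3-dipolar cycloaddition of a nitrile ylide to an alkyne. Partner A is `[CH:8]#[N+:3][CH2-:4]`, which bears N3, C4 and C8, and partner B is `[CH:2]#[C:7]CC(=O)OCC`, which bears C2 and C7.

The drawing itself is plain to read. In partner A the central atom N3 carries a formal positive charge, and C4, a methylene end, carries a formal negative charge. C8 is the other end of that chain, joined to N3 by a triple bond. In partner B the triple bond runs between C2 and C7, with C2 the terminal carbon and C7 the inner one. An ester group stands one methylene away from C7. The new bonds are C8-C2 and C4-C7. The product holds a ring of five atoms, one of them nitrogen.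

From these structures the forecaster reasoned toward a barrier and a transition state. The forecaster pictured partner A as a very reactive dipole. The forecaster reasoned that C4 would be the nucleophilic end, which is probably mistaken, since in this nitrile ylide that end is usually taken to be the nitrile carbon, C8. On the forecaster's premise C4 should lead, so C4-C7 should be the shorter bond at the transition state and C8-C2 the longer one. The forecaster judged the alkyne unactivated because the ester group could not conjugate across the methylene. It expected a barrier that was low but not negligible, since the alkyne offered no strong acceptor. The forecaster concluded that the transition state would be early.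

The geometry of the saddle point comes next. The optimised structure has C8-C2 at 2.43 Å at the transition state, and the forecast of 2.50 Å for C8-C2 turned out 0.07 Å too long, which counts as a hit. On the side of the methylene end, the calculation places C4-C7 at 2.46 Å. The forecast of 2.30 Å for C4-C7 turned out 0.16 Å too short. In the finished ring the two new bonds come to C8-C2 at 1.47 Å at the product end of the path and C4-C7 at 1.51 Å.

A second measure of the saddle point rests on the bonding itself. Charges are IAO charges and bond orders are Wiberg bond orders in the IAO basis, at B3LYP-D3(BJ)/def2-SVP. How far have the new bonds come by this point? The bond order of C8-C2 at the transition state, 0.23, and that of C4-C7, 0.21, are about the same. Two of the bonds already in place between the reacting atoms stand at a bond order of 2.63 for C2-C7 at the transition state and a bond order of 1.48 for N3-C4. C8-C2 has covered 20% of the way to its product bond order, and C4-C7 has covered 21% of the way to its product bond order. On average the two forming bonds stand at 20% of their change in bond order. The blind forecast that the transition state would be early holds: the saddle point is early.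

The relation between the two new bonds can be stated as well. The same structure has a synchronicity of 0.99 at the transition state, and C4-C7 and C8-C2 are about equally far along at the transition state. The path runs in one stage, and along the path C4-C7 and C8-C2 change together.

Charges on the atoms that meet can be set beside their starting values. At the end of partner A that bonds to the terminal carbon, the calculation has C8 with a charge of -0.24 e at the reactant end of the path and C8 with a charge of -0.13 e at the transition state. The terminal carbon of partner B shows C2 with a charge of -0.20 e at the reactant end of the path and C2 with a charge of -0.22 e at the transition state. Its inner carbon shows C7 with a charge of -0.04 e at the reactant end of the path and C7 with a charge of -0.08 e at the transition state.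

The separated partners can also be compared through their frontier orbitals. Partner A has the HOMO of partner A at -5.8 eV at B3LYP-D3(BJ)/def2-SVP and the LUMO of partner A at -0.5 eV at B3LYP-D3(BJ)/def2-SVP. Partner B has the HOMO of partner B at -7.5 eV at B3LYP-D3(BJ)/def2-SVP and the LUMO of partner B at 0.1 eV at B3LYP-D3(BJ)/def2-SVP. The gap from the HOMO of partner B to the LUMO of partner A at B3LYP-D3(BJ)/def2-SVP, 7.0 eV, is larger than the gap from the HOMO of partner A to the LUMO of partner B at B3LYP-D3(BJ)/def2-SVP, 5.9 eV.

The energies remain. Here the level is ωB97X-D/def2-TZVP//B3LYP-D3(BJ)/def2-SVP in the gas phase, energies are told in electronic energy and a barrier is measured from the separated molecules, save where something else is named. For the step as a whole the calculation gives a reaction energy of -96.9 kcal/mol at ωB97X-D/def2-TZVP//B3LYP-D3(BJ)/def2-SVP in the gas phase, in electronic energy, between the separate, relaxed molecules of the two sides. The height of the climb is the remaining quantity to settle. Keeping the structures of the saddle point and of the minima on both sides as B3LYP-D3(BJ)/def2-SVP gave them, the barrier in electronic energy above the separated molecules in the gas phase is 5.7 kcal/mol at B3LYP-D3(BJ)/def2-SVP, 6.4 kcal/mol at M06-2X/6-31G(d), 8.9 kcal/mol at M06-2X/def2-TZVP, 8.6 kcal/mol at ωB97M-V/def2-TZVP and 9.9 kcal/mol at ωB97X-D/def2-TZVP. The blind forecast of 9.0 kcal/mol for the barrier in electronic energy above the separated molecules at ωB97X-D/def2-TZVP//B3LYP-D3(BJ)/def2-SVP in the gas phase turned out 0.9 kcal/mol too low, which counts as a hit.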